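I start with what is drawn. In `CCC[C:6]([S:1][CH2:5][CH:7]=[CH2:8])=[CH2:2]` the sulfur S1 links two pieces. One side is C6, which bears a propyl chain and is doubly bonded to the methylene end C2. The other side is an allyl group: C5 on sulfur, then C7, then the terminal C8. The allyl part carries only hydrogens. The product is `CCC[C:6](=[S:1])[CH2:2][CH2:8][CH:7]=[CH2:5]`. I read off the changes. C2-C8 forms. S1-C5 breaks. C6-S1 rises to a double bond, and C5-C7 rises to a double bond. C2-C6 drops to a single bond, and C7-C8 drops to a single bond. The reacting atoms form a ring of six at the transition state, and its shape is a boat.

Now the outlook from the structures alone. The forecaster reasoned that the boat shape should cost something beyond a chair. It thought that the long bonds to sulfur would soften that cost. The forecaster argued that the propyl chain on C6 should ease the barrier slightly. It reasoned that the bond from sulfur to the allylic carbon would give way easily. For the reaction energy, the forecaster judged the exchange of bonds to be only mildly favourable, since it thought the new double bond to sulfur would be weak.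

I need a convention before any energy: what follows is electronic energy at ωB97M-V/def2-TZVP on geometries from B3LYP-D3(BJ)/def2-SVP in the gas phase wherever nothing else is named, with each barrier counted from the reactant at its lowest located minimum. The boat saddle point then stands at a 31.4 kcal/mol barrier in electronic energy above the reactant at its lowest located minimum at ωB97M-V/def2-TZVP//B3LYP-D3(BJ)/def2-SVP in the gas phase. On the height, the blind forecast of 28.0 kcal/mol for the barrier in electronic energy above the reactant at its lowest located minimum at ωB97M-V/def2-TZVP//B3LYP-D3(BJ)/def2-SVP in the gas phase lies 3.4 kcal/mol under the calculated value. The blind forecast of -6.0 kcal/mol for the reaction energy in electronic energy between the separate, relaxed molecules of the two sides at ωB97M-V/def2-TZVP//B3LYP-D3(BJ)/def2-SVP in the gas phase lies 2.0 kcal/mol under the calculated value and counts as a hit.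

Next I change the kind of energy. With zero-point energy I get a 31.0 kcal/mol barrier in electronic energy with zero-point energy above the reactant at its lowest located minimum at ωB97M-V/def2-TZVP//B3LYP-D3(BJ)/def2-SVP in the gas phase. The enthalpy of activation is the difference in enthalpy between the saddle point and the reactant, thermal terms included. Here it is a 30.5 kcal/mol barrier in enthalpy above the reactant at its lowest located minimum at ωB97M-V/def2-TZVP//B3LYP-D3(BJ)/def2-SVP in the gas phase. Free energy comes next, as a 32.4 kcal/mol barrier in free energy (harmonic, 1 atm) above the reactant at its lowest located minimum at ωB97M-V/def2-TZVP//B3LYP-D3(BJ)/def2-SVP in the gas phase. Treating the low modes differently yields a 31.9 kcal/mol barrier in free energy (low modes after Grimme, 1 atm) above the reactant at its lowest located minimum at ωB97M-V/def2-TZVP//B3LYP-D3(BJ)/def2-SVP in the gas phase.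

Now I keep the geometries and change the level: the barrier in electronic energy above the reactant at its lowest located minimum in the gas phase, always with the saddle point and the minima on both sides as optimised at B3LYP-D3(BJ)/def2-SVP, comes to 23.3 kcal/mol at B3LYP-D3(BJ)/def2-SVP, 22.3 kcal/mol at B3LYP-D3(BJ)/6-31G(d), 27.8 kcal/mol at M06-2X/6-31G(d), 31.7 kcal/mol at ωB97X-D/def2-TZVP and 31.4 kcal/mol at ωB97M-V/def2-TZVP. Against the geometry's own level, set against B3LYP-D3(BJ)/def2-SVP, ωB97X-D/def2-TZVP//B3LYP-D3(BJ)/def2-SVP raises the barrier, counted from the reactant at its lowest located minimum, by 8.3 kcal/mol, both in electronic energy in the gas phase. Solvent comes last. For the polar medium, going from the gas phase to the SMD (solvation model based on density) continuum model of acetonitrile at B3LYP-D3(BJ)/def2-SVP, in electronic energy, moves the barrier, counted from the reactant at its lowest located minimum, by 0.9 kcal/mol, which counts as about the same. For the other, going from the gas phase to the SMD (solvation model based on density) continuum model of toluene at B3LYP-D3(BJ)/def2-SVP, in electronic energy, moves the barrier, counted from the reactant at its lowest located minimum, by 0.7 kcal/mol, which counts as about the same.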